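`C[C@@:3]1(c2cc(F)cc(F)c2)[CH2:8][C:5](=O)[O:9]1>>C[C:3](c1cc(F)cc(F)c1)=[CH2:8].O=[C:5]=[O:9]` and `CCC[C@@:3]1(C)[CH2:8][C:5](=O)[O:9]1>>CCC[C:3](C)=[CH2:8].O=[C:5]=[O:9]`.

The two reactions shown share their class: either one, taken from left to right as drawn, is a loss of carbon dioxide from a beta-lactone ([2+2] cycloreversion to an alkene).

The 3,5-difluorophenyl member and the propyl member share their outline: each has one molecule with a four-membered ring on the left-hand side, and two molecules, an alkene and carbon dioxide, on the right-hand side. The ring atoms are C3, C8, C5 and O9, and C5 also carries a carbonyl oxygen. In both members, C8-C5 breaks and C3-O9 breaks, and the ring is gone. The right-hand side has two double bonds that the left-hand side lacks: C8-C3 rises to a double bond, and O9-C5 rises to a double bond. C5, O9 and the carbonyl oxygen thus make up the carbon dioxide, and C3 and C8 are the two alkene carbons. The one group that is changed stands on C3, an atom whose bonds change: a 3,5-difluorophenyl ring in the 3,5-difluorophenyl member, a propyl chain in the propyl member. On the left-hand side it sits on that ring carbon, next to C8 and O9. On the right-hand side it sits on the same atom, now an alkene carbon, in the molecule that holds C8. The two fluorine atoms stand further off, on the aromatic ring.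

Either member's reaction energy is a difference between the separate, relaxed molecules of the two sides: right-hand side less left-hand side; the structures of reactants and products were optimised once, at B3LYP-D3(BJ)/def2-SVP, and both levels use them; reaction energies are ranked with their signs, the more negative being the lower, and not ranked at 1.0 kcal/mol or less apart; the four reaction energies are electronic energies, computed for the gas phase.

At B3LYP-D3(BJ)/def2-SVP the 3,5-difluorophenyl member shows a reaction energy of -9.0 kcal/mol, the propyl member one of -6.1 kcal/mol, so that the 3,5-difluorophenyl member lies 2.9 kcal/mol lower.

At ωB97M-V/def2-TZVP, -7.6 kcal/mol is computed as the reaction energy of the 3,5-difluorophenyl member, -5.1 kcal/mol as that of the propyl member; the two differ by 2.5 kcal/mol, with the 3,5-difluorophenyl member the lower.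

The difference, the propyl member's reaction energy less the 3,5-difluorophenyl member's, is what a formal exchange would cost or give: the propyl member's reaction forwards together with the 3,5-difluorophenyl member's backwards.

From B3LYP-D3(BJ)/def2-SVP to ωB97M-V/def2-TZVP, +1.4 kcal/mol is the shift of the 3,5-difluorophenyl member's reaction energy and +1.0 kcal/mol that of the propyl member's; the difference was +2.9 kcal/mol and becomes +2.5 kcal/mol: a change of 0.4 kcal/mol.

For 196 counted pairs from 106 reactions of the class, 0.5 kcal/mol is the median size of a difference's change, 1.2 kcal/mol that of a reaction energy's shift; in eight pairs out of ten the change is 0.9 kcal/mol or less; ranking is possible at B3LYP-D3(BJ)/def2-SVP for 140 pairs: at ωB97M-V/def2-TZVP the ranking comes out the same in 132, opposite in none, too close to call in 8; this pair is one of the pairs counted for the class.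

If a pair is a new one of this class, carry the difference at B3LYP-D3(BJ)/def2-SVP over unchanged; eight times out of ten the difference at ωB97M-V/def2-TZVP lies within 0.9 kcal/mol of that; of the 140 ranked pairs the ranking survives in 132; for a single reaction energy the median shift is 1.2 kcal/mol: at least twice a difference's 0.5 kcal/mol; the accuracy of either level is not what these counts test.

For this pair the rule is off by 0.4 kcal/mol, a miss within the 0.9 kcal/mol that covers eight pairs in ten; the ranking is the same both times: the 3,5-difluorophenyl member lies lower at B3LYP-D3(BJ)/def2-SVP and at ωB97M-V/def2-TZVP.

How often such an estimate holds was counted on some computed cases of the class; for further cases it may hold less often.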